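The bonds that have to be made and broken stand in the reaction as drawn, `[BH3-:1][NH3+:6].N#Cc1cccc([C:3](C2CC2)=[O:5])c1>>[BH2:1][NH2:6].N#Cc1cccc([C@@H:3](C2CC2)[OH:5])c1`. H6-O5 and H1-C3 form; H6-N6 and B1-H1 break. Read atom by atom, H6 passes from N6 to O5, and H1 passes from B1 to C3. C3-O5 drops to a single bond. C3 stays joined to its three-membered carbon ring and to the six-membered ring that carries the cyano group, and neither ring holds a reacting atom as drawn. B1 and N6 stay joined as well: `[BH3-][NH3+]` carries formal charges on boron and nitrogen as drawn, and `BN` carries none. As drawn, from left to right, this step is a transfer of two hydrogens from an amine borane to a carbonyl group.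

The saddle point of this step and the minima on both sides were optimised at B3LYP-D3(BJ)/def2-SVP; each further level in this discussion is a single point on those geometries. Two questions stand open. How high is the barrier, and how far does that number differ from level to level? How much energy separates the two sides at each level? The level is B3LYP-D3(BJ)/def2-SVP in the gas phase and the energies are given in electronic energy, unless something else is named; a barrier is counted from the separated molecules. On the optimised structures, the calculation finds a barrier in electronic energy above the separated molecules at B3LYP-D3(BJ)/def2-SVP in the gas phase that comes to 2.3 kcal/mol. Between the two sides of the reaction lies a -14.2 kcal/mol reaction energy in electronic energy between the separate, relaxed molecules of the two sides at B3LYP-D3(BJ)/def2-SVP in the gas phase.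

Three levels remain. The first of them keeps the functional of the optimisation and changes the basis set. Its single point assigns the step a barrier in electronic energy above the separated molecules at B3LYP-D3(BJ)/def2-TZVP//B3LYP-D3(BJ)/def2-SVP in the gas phase that comes to 6.0 kcal/mol. For the two sides, the same single point supplies a -15.5 kcal/mol reaction energy in electronic energy between the separate, relaxed molecules of the two sides at B3LYP-D3(BJ)/def2-TZVP//B3LYP-D3(BJ)/def2-SVP in the gas phase. Set against B3LYP-D3(BJ)/def2-SVP, B3LYP-D3(BJ)/def2-TZVP//B3LYP-D3(BJ)/def2-SVP raises the barrier, counted from the separated molecules, by 3.7 kcal/mol, both in electronic energy in the gas phase.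

The next level brings another functional and carries the basis set of the previous single point. The saddle point now stands at a barrier in electronic energy above the separated molecules at PBE0-D3(BJ)/def2-TZVP//B3LYP-D3(BJ)/def2-SVP in the gas phase that comes to 2.4 kcal/mol. The two sides are separated by a -16.0 kcal/mol reaction energy in electronic energy between the separate, relaxed molecules of the two sides at PBE0-D3(BJ)/def2-TZVP//B3LYP-D3(BJ)/def2-SVP in the gas phase. Set against B3LYP-D3(BJ)/def2-SVP, PBE0-D3(BJ)/def2-TZVP//B3LYP-D3(BJ)/def2-SVP moves the barrier, counted from the separated molecules, by 0.1 kcal/mol, which counts as about the same, both in electronic energy in the gas phase.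

The remaining level brings a third functional with that basis set. Here the computed step has a barrier in electronic energy above the separated molecules at ωB97M-V/def2-TZVP//B3LYP-D3(BJ)/def2-SVP in the gas phase that comes to 7.6 kcal/mol. Its two sides stand apart by a -17.7 kcal/mol reaction energy in electronic energy between the separate, relaxed molecules of the two sides at ωB97M-V/def2-TZVP//B3LYP-D3(BJ)/def2-SVP in the gas phase. Set against B3LYP-D3(BJ)/def2-SVP, ωB97M-V/def2-TZVP//B3LYP-D3(BJ)/def2-SVP raises the barrier, counted from the separated molecules, by 5.3 kcal/mol, both in electronic energy in the gas phase.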